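`Fc1ccccc1-[n:8]1[n:5][n:3][c:9](C(F)(F)F)[n:2]1`

Two groups stand on the reacting atoms of the ring: N8 bears a fluorophenyl group, its fluorine on the aryl carbon next to the one bonded to N8, and C9 bears a trifluoromethyl group, as the labelled reaction shows: `Fc1ccccc1-[n:8]1[n:5][n:3][c:9](C(F)(F)F)[n:2]1>>Fc1ccccc1[N-:8][N+:2]#[C:9]C(F)(F)F.[N:5]#[N:3]`. The step drawn here, read from left to right, is a loss of dinitrogen from a 2-substituted tetrazole to a nitrile imine. The reactant, `Fc1ccccc1-[n:8]1[n:5][n:3][c:9](C(F)(F)F)[n:2]1`, is a single molecule whose five-membered ring holds four nitrogen atoms and one carbon atom, and every atom in it is drawn without a formal charge. Within this ring N5 is bonded to N8, and N3 is bonded to C9. The product side holds two molecules, and the five ring atoms are shared between them: N8, N2 and C9 belong to the open chain of the nitrile imine, `Fc1ccccc1[N-:8][N+:2]#[C:9]C(F)(F)F`, while N5 and N3 make up dinitrogen, `[N:5]#[N:3]`. Two ring bonds are gone on the product side: C9-N3 breaks and N8-N5 breaks. Losing both opens the ring and parts the N5-N3 unit from the chain. The drawing shows no bond between two atoms that are unbonded in the reactant. In the chain, N8 carries a formal negative charge and N2 a formal positive charge, and these two charges cancel, leaving the molecule neutral overall. C9-N2 is drawn as a triple bond in the chain, and N5-N3 is drawn as the triple bond of dinitrogen. A reaction energy here is the product side's energy less the reactant side's, taken between the separate, relaxed molecules of the two sides; the class is one in which one molecule becomes two; a single level serves throughout, B3LYP-D3(BJ)/def2-SVP in the gas phase, for geometries and harmonic frequencies too; each species counts as an ideal gas at 1 atm, 298.15 K. In electronic energy the reaction energy is 18.7 kcal/mol, in free energy 3.2 kcal/mol: this step's correction comes to -15.5 kcal/mol. One molecule ends as two, so vibration has turned into free motion: the entropy term alone comes to -12.6 kcal/mol; the rest of the correction, -2.9 kcal/mol, is zero-point energy and thermal enthalpy. For the 8,144 computed steps of whatever class in which one molecule becomes two, the largest with 24 non-hydrogen atoms, the corrections centre on a median of -15.1 kcal/mol, with four in five between -17.1 kcal/mol and -13.3 kcal/mol; where no class is known, take 15.1 kcal/mol off the electronic reaction energy and keep a margin of 2.0 kcal/mol. The margin is too narrow for some kinds of splitting, though, which take off about 18 kcal/mol. Narrowed to this class (274 counted steps) the median correction is -16.5 kcal/mol and four in five fall between -17.2 kcal/mol and -15.7 kcal/mol; the step told here stands over that range. For a further step of the class: take 16.5 kcal/mol off its electronic reaction energy to obtain the one in free energy; margin 0.8 kcal/mol, as far as that range reaches from the median; both margins are on the correction between the two kinds of energy, neither on the level's own error. This step by the coarser rule: 3.6 kcal/mol, against 3.2 kcal/mol from the calculation, a gap of 0.4 kcal/mol, inside that rule's margin of 2.0 kcal/mol. The class's rule yields 18.7 kcal/mol less 16.5 kcal/mol, that is 2.2 kcal/mol, and leaves 1.0 kcal/mol to the computed 3.2 kcal/mol: outside the class's margin of 0.8 kcal/mol; here the coarser rule comes nearer.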